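`COC(=O)[C:7]1=[C:2](C(C)C)[N:8](C)[C:3](=[O:6])[C:1]1=[O:10]`

Take the two bonds that have to break, N8-C3 and C3-C1, and find them in the reaction as drawn: `COC(=O)[C:7]1=[C:2](C(C)C)[N:8](C)[C:3](=[O:6])[C:1]1=[O:10]>>COC(=O)[C:7](/[C:2](C(C)C)=[N:8]/C)=[C:1]=[O:10].[C-:3]#[O+:6]`. The step drawn here, read from left to right, is a loss of carbon monoxide from a pyrrole-2,3-dione to an imidoylketene. What does the reactant look like? It is a ring of five atoms, running C1, C3, N8, C2, C7 and back to C1. C1 and C3 are neighbouring carbonyl carbons, C1 double-bonded to O10 and C3 double-bonded to O6. C3 is bonded to the ring nitrogen N8, and N8 carries a methyl group. C2 carries an isopropyl group, C7 carries a methyl ester group, and these two carbons share the ring's double bond, C7-C2. The reactant has no formal charges. Which atoms are lost? C3 is the atom whose two ring bonds both break, so C3 and O6 end up as carbon monoxide and the ring opens. Does a bond form between atoms that were apart? No, two bonds break and no new connection forms. What is new in the open chain? N8-C2 rises to a double bond, and N8 now bears just C2 and its methyl group. C7-C2 drops to a single bond. C1-C7 rises to a double bond, which leaves C1 bearing only C7 and O10, the ketene end of the chain. In the small product, C3-O6 rises to a triple bond, drawn with a formal negative charge on C3 and a formal positive charge on O6. The two barriers are taken from the reactant at its lowest located minimum; one level serves throughout, B3LYP-D3(BJ)/def2-SVP, for geometries and harmonic frequencies too; free energies are for an ideal gas at 1 atm, 298.15 K; in this class one molecule passes through the saddle point. The Gibbs free energy of activation is the electronic barrier plus the changes in zero-point energy and thermal enthalpy, plus the entropy term, which is minus the temperature times the change in entropy. This step's barrier goes from 49.7 kcal/mol in electronic energy to 45.5 kcal/mol in free energy: by -4.2 kcal/mol. Taken alone the entropy term amounts to -1.6 kcal/mol; with one molecule, translation is kept and rotation nearly so, and what changes is vibration. 220 of this class's steps give a median correction of -4.9 kcal/mol; their middle four fifths span -5.5 kcal/mol to -4.2 kcal/mol; the step told here lies at the upper end of that range. On a further step of the class take 4.9 kcal/mol off the electronic barrier and keep a margin of 0.7 kcal/mol: that held in at least four of five counted steps. Checked on this step itself: 44.8 kcal/mol from the rule, 45.5 kcal/mol from the calculation, a distance of 0.7 kcal/mol, inside the margin.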